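Student: How far does the barrier of my sultine step differ from one level of theory to the next?

Tutor: Look at the groups on the ring of `CC(C)C[C:7]1=[C:9](C)[CH2:8][S@@:4](=O)[O:2][CH2:1]1`. C7 carries the isobutyl group and C9 carries a methyl group, and these two carbons share the ring's double bond. C8 is a methylene group bonded to S4, C1 is a methylene group bonded to O2, and S4 also bears a doubly bonded oxygen. The step as drawn is `CC(C)C[C:7]1=[C:9](C)[CH2:8][S@@:4](=O)[O:2][CH2:1]1>>CC(C)C[C:7]([C:9](C)=[CH2:8])=[CH2:1].O=[S:4]=[O:2]`.

As drawn, from left to right, this step is a retro-hetero-Diels-Alder loss of sulfur dioxide from a sultine to a diene.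

C8-S4 and C1-O2 break. C8-C9 and C7-C1 each rise to a double bond, C9-C7 drops to a single bond, and O2-S4 rises to a double bond. At the saddle point the reacting atoms form a ring of six atoms, and the transition state is endo. That saddle point and the minima on both sides were optimised at B3LYP-D3(BJ)/def2-SVP, and every other level here is a single point on those structures.

So there are two questions for us. How high is the barrier at the geometry's own level, and what does each other level give for this same saddle point?

Let us fix the convention: unless the sentence names something else, read every energy as electronic energy at B3LYP-D3(BJ)/def2-SVP in the gas phase and every barrier as measured from the reactant at its lowest located minimum. The step starts with a 21.3 kcal/mol barrier above the reactant at its lowest located minimum, in electronic energy at B3LYP-D3(BJ)/def2-SVP in the gas phase. The first single point gives a 19.7 kcal/mol barrier above the reactant at its lowest located minimum, in electronic energy at B3LYP-D3(BJ)/6-31G(d)//B3LYP-D3(BJ)/def2-SVP in the gas phase. The second brings a 27.1 kcal/mol barrier above the reactant at its lowest located minimum, in electronic energy at M06-2X/6-311+G(d,p)//B3LYP-D3(BJ)/def2-SVP in the gas phase. With the third comes a 25.1 kcal/mol barrier above the reactant at its lowest located minimum, in electronic energy at M06-2X/def2-TZVP//B3LYP-D3(BJ)/def2-SVP in the gas phase. The fourth gives a 26.5 kcal/mol barrier above the reactant at its lowest located minimum, in electronic energy at PBE0-D3(BJ)/def2-SVP//B3LYP-D3(BJ)/def2-SVP in the gas phase.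

Now take the diene and sulfur dioxide on the product side. Their formation costs an 18.2 kcal/mol reaction energy between the separate, relaxed molecules of the two sides, in electronic energy at B3LYP-D3(BJ)/def2-SVP in the gas phase. The first single point gives a 16.3 kcal/mol reaction energy between the separate, relaxed molecules of the two sides, in electronic energy at B3LYP-D3(BJ)/6-31G(d)//B3LYP-D3(BJ)/def2-SVP in the gas phase. The second brings a 20.4 kcal/mol reaction energy between the separate, relaxed molecules of the two sides, in electronic energy at M06-2X/6-311+G(d,p)//B3LYP-D3(BJ)/def2-SVP in the gas phase. With the third comes a 13.2 kcal/mol reaction energy between the separate, relaxed molecules of the two sides, in electronic energy at M06-2X/def2-TZVP//B3LYP-D3(BJ)/def2-SVP in the gas phase. The fourth gives a 25.7 kcal/mol reaction energy between the separate, relaxed molecules of the two sides, in electronic energy at PBE0-D3(BJ)/def2-SVP//B3LYP-D3(BJ)/def2-SVP in the gas phase.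

You asked how far the barriers differ, so let us go through the levels once more in the same order, each against the geometry's own level. For the first, from B3LYP-D3(BJ)/def2-SVP to B3LYP-D3(BJ)/6-31G(d)//B3LYP-D3(BJ)/def2-SVP the barrier, counted from the reactant at its lowest located minimum, falls by 1.6 kcal/mol; both barriers are in electronic energy in the gas phase. For the second, from B3LYP-D3(BJ)/def2-SVP to M06-2X/6-311+G(d,p)//B3LYP-D3(BJ)/def2-SVP the barrier, counted from the reactant at its lowest located minimum, rises by 5.8 kcal/mol; both barriers are in electronic energy in the gas phase. For the third, from B3LYP-D3(BJ)/def2-SVP to M06-2X/def2-TZVP//B3LYP-D3(BJ)/def2-SVP the barrier, counted from the reactant at its lowest located minimum, rises by 3.8 kcal/mol; both barriers are in electronic energy in the gas phase. And for the fourth, from B3LYP-D3(BJ)/def2-SVP to PBE0-D3(BJ)/def2-SVP//B3LYP-D3(BJ)/def2-SVP the barrier, counted from the reactant at its lowest located minimum, rises by 5.2 kcal/mol; both barriers are in electronic energy in the gas phase.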